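`C[C@@:4]12CC[C@@H:8]([N:5]=[N:2]1)[N:3]=[N:7]2>>C[C:4]1=[N:2][N:5]=[CH:8]CC1.[N:3]#[N:7]`

`C[C@@:4]12[C@H](Oc3ccccc3)C[C@@H:8]([N:5]=[N:2]1)[N:3]=[N:7]2>>C[C:4]1=[N:2][N:5]=[CH:8]C[C@H]1Oc1ccccc1.[N:3]#[N:7]`

The two reactions drawn here belong to one class: read from left to right, each is a retro-Diels-Alder loss of dinitrogen from the bridged adduct of an azine and an alkene or allene.

One swap separates the two structures: the ring carbon bonded directly to C4 is a plain methylene in the hydrogen member, and in the phenoxy member a phenoxy group replaces one of its hydrogens, attached through oxygen. Everything else in the drawings is shared, so I can go through the hydrogen member and the phenoxy member in one pass.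

Each reactant is a bridged bicycle with bridgeheads C4 and C8. C4 carries a methyl group and C8 carries a hydrogen. Three bridges of two atoms each join them: a nitrogen pair with N2 on C4 and N5 on C8, a second nitrogen pair with N7 on C4 and N3 on C8, and a two-carbon bridge.

Two bonds break, C4-N7 and N3-C8, and no bond appears between atoms that were apart. N7-N3 rises to a triple bond. C4-N2 rises to a double bond. C8-N5 rises to a double bond. N5-N2 drops to a single bond.

So the phenoxy group is on no reacting atom: its carbon is next to C4, and that carbon's own bonds stay as drawn.

N3 and N7 leave as dinitrogen. The other product is a six-membered ring with two adjacent nitrogens and two carbon-nitrogen double bonds, and a methyl group on one of those double-bonded carbons. In the phenoxy member, the phenoxy group stays on the ring carbon beside that methyl-bearing carbon.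

A gap is called only where it is larger than 1.0 kcal/mol; the geometries come from the gas phase for both media; the barriers are given in electronic energy, all of them at B3LYP-D3(BJ)/def2-SVP; both members' barriers are counted from the reactant at its lowest located minimum. In the gas phase the barrier is 9.8 kcal/mol for the hydrogen member and 8.7 kcal/mol for the phenoxy member; the phenoxy member's is the lower by 1.1 kcal/mol. In a conductor-like polarizable continuum model of acetonitrile one finds a barrier of 9.8 kcal/mol for the hydrogen member and of 8.8 kcal/mol for the phenoxy member; with 1.0 kcal/mol between the two, the barriers are too close to call. The hydrogen member's barrier moves by 0.0 kcal/mol from the gas phase to the conductor-like model of acetonitrile, the phenoxy member's by +0.1 kcal/mol: the gap (the phenoxy member's barrier less the hydrogen member's) goes from -1.1 kcal/mol to -1.0 kcal/mol and so moves by 0.1 kcal/mol. Taking the counted pairs of the class together, 416 pairs of 385 reactions, 1.7 kcal/mol is the median size of a barrier's move and 0.1 kcal/mol that of a gap's; eight of ten gaps move by 0.3 kcal/mol or less; the order that is called in the gas phase, in 71 pairs, stands in the conductor-like model of acetonitrile in 44, is turned round in none and is too close to call in 27; this pair is one of those counted. As for a further pair of this class, the gap in the gas phase stands for the gap in the conductor-like model of acetonitrile, give or take 0.3 kcal/mol in eight cases of ten; the barriers themselves move at least twice as far: 1.7 kcal/mol in the median against 0.1 kcal/mol; these numbers leave aside how near the continuum model comes to the truth. For this pair the gap's move is 0.1 kcal/mol: within the 0.3 kcal/mol that covers eight cases of ten; the phenoxy member has the lower barrier in the gas phase; in the conductor-like model of acetonitrile the two are too close to call.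

How often such an estimate holds was counted on some computed cases of the class; for further cases it may hold less often.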